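We start from the groups around the reacting atoms in `Cl[C:2]1=[CH:3]C[CH:4]=[CH:8]1.Fc1ccc([CH:9]=[O:5])cc1>>Fc1ccc([C@@H:9]2[C@H:4]3C[C@H:3]([C:2](Cl)=[CH:8]3)[O:5]2)cc1`. In the five-membered ring, chlorine sits on C2, and C2 is bonded to both C3 and C8. C3 and C4 are the two ends of the diene, joined through a methylene carbon. C3 stands next to the chlorine-bearing carbon, while C4 stands next to C8, which carries a hydrogen. In the aldehyde, C9 carries a hydrogen and a para-fluorophenyl group, and O5 is bonded to C9 alone.

Now we read across the arrow. C4-C9 forms, and C3-O5 forms. C8-C2 rises to a double bond, while C4-C8, C2-C3 and C9-O5 each drop to a single bond. At the transition state the reacting atoms form a ring of six atoms, and its shape is endo. As drawn, from left to right, this step is a hetero-Diels-Alder reaction of a diene with a heterodienophile.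

So we have one saddle point on the board, and we can ask what we mean by its height. How high does it stand in bare electronic energy? What happens to that figure as we bring in vibrations and then temperature? And what does the choice of standard state do to it?

The level is ωB97M-V/def2-TZVP//B3LYP-D3(BJ)/def2-SVP in the gas phase, the energies are given in electronic energy and a barrier is counted from the separated molecules, unless something else is named. Our starting figure is a 21.7 kcal/mol barrier at ωB97M-V/def2-TZVP//B3LYP-D3(BJ)/def2-SVP in the gas phase, in electronic energy, above the separated molecules.

Let us take the next term. Zero-point energy is the energy of vibration that every molecule retains in its lowest vibrational state. With this term included, we write down a 23.5 kcal/mol barrier at ωB97M-V/def2-TZVP//B3LYP-D3(BJ)/def2-SVP in the gas phase, in electronic energy with zero-point energy, above the separated molecules. We can also look at the shift by itself: going from electronic energy to electronic energy with zero-point energy at B3LYP-D3(BJ)/def2-SVP in the gas phase raises the barrier, counted from the separated molecules, by 1.8 kcal/mol.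

Enthalpy is the next kind on our list, with a 22.8 kcal/mol barrier at ωB97M-V/def2-TZVP//B3LYP-D3(BJ)/def2-SVP in the gas phase, in enthalpy, above the separated molecules. Then we reach free energy in the harmonic treatment, where the calculation has a 36.8 kcal/mol barrier at ωB97M-V/def2-TZVP//B3LYP-D3(BJ)/def2-SVP in the gas phase, in free energy (harmonic, 1 atm), above the separated molecules. As a shift, going from electronic energy to free energy (harmonic, 1 atm) at B3LYP-D3(BJ)/def2-SVP in the gas phase raises the barrier, counted from the separated molecules, by 15.1 kcal/mol.

What about the low modes? Treating them after Grimme, we arrive at a 37.7 kcal/mol barrier at ωB97M-V/def2-TZVP//B3LYP-D3(BJ)/def2-SVP in the gas phase, in free energy (low modes after Grimme, 1 atm), above the separated molecules.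

Now we turn to the other standard state. The harmonic treatment there comes to a 34.9 kcal/mol barrier at ωB97M-V/def2-TZVP//B3LYP-D3(BJ)/def2-SVP in the gas phase, in free energy (harmonic, 1 M), above the separated molecules. With the low modes after Grimme, we write a 35.8 kcal/mol barrier at ωB97M-V/def2-TZVP//B3LYP-D3(BJ)/def2-SVP in the gas phase, in free energy (low modes after Grimme, 1 M), above the separated molecules.

Where does the step lead? We have a reaction energy of 2.5 kcal/mol at B3LYP-D3(BJ)/def2-SVP in the gas phase, in electronic energy, between the minima at the two ends of the path. We also have a reaction energy of -2.8 kcal/mol at ωB97M-V/def2-TZVP//B3LYP-D3(BJ)/def2-SVP in the gas phase, in electronic energy, between the minima at the two ends of the path.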